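`CO[c:4]1nc[cH:7][n:8][n:6]1.Fc1ccc(C[C:3]#[CH:5])cc1`

On the board, a methoxy group sits on C4, with N6 as one neighbour and an unlabelled ring nitrogen as the other. Across the ring, C7 carries a hydrogen and has N8 beside it, and N8 is joined to N6. The other molecule is a terminal alkyne: C5 bears the hydrogen, and C3 bears a methylene that links to a benzene ring carrying fluorine opposite the link. Here is the step as drawn: `CO[c:4]1nc[cH:7][n:8][n:6]1.Fc1ccc(C[C:3]#[CH:5])cc1>>CO[c:4]1nc[cH:7][c:3](Cc2ccc(F)cc2)[cH:5]1.[N:8]#[N:6]`. Reading the two sides against each other, C4-C5 forms and C7-C3 forms, while C4-N6 breaks and N8-C7 breaks. The pair N6 and N8 leaves as dinitrogen. The drawn product has a six-membered ring holding one nitrogen. The methoxy group stays on C4, and C3 stands between C7 and C5 with its methylene still attached.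

The step drawn here, read from left to right, is a Diels-Alder reaction of a triazine or pyridazine with an alkyne in which dinitrogen leaves in the same kinetic step. From the saddle point the path followed at this level leads down to the aromatic ring and dinitrogen and passes the bicyclic adduct's geometry without stopping at a minimum.

We fix our terms on the board now: the setting, unless another is named: electronic energy, B3LYP-D3(BJ)/def2-SVP, the gas phase, with a barrier measured from the complex of the two partners. For the bonds, bond orders are Wiberg bond orders in the IAO basis and charges are IAO charges.

We look at C4 and C5 on one side, C7 and C3 on the other, and the two ring bonds at C4 and C7 that must go: once 2% of the stretch of the path in which the bonds change lies behind, the electronic energy at B3LYP-D3(BJ)/def2-SVP in the gas phase has come to 22.2 kcal/mol above the complex of the two partners; C4-C5 measures 2.39 Å (bond order 0.10), C7-C3 measures 2.43 Å (0.10), C4-N6 measures 1.36 Å (1.29), N8-C7 measures 1.35 Å (1.39).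

Where on the path does the transition state lie? The transition state lies at 16% of the stretch of the path in which the bonds change. How high is it? The climb comes out as a barrier of 31.0 kcal/mol in electronic energy above the complex of the two partners at B3LYP-D3(BJ)/def2-SVP in the gas phase. Beside it stands a barrier of 31.7 kcal/mol in electronic energy above the complex of the two partners at ωB97M-V/def2-TZVP//B3LYP-D3(BJ)/def2-SVP in the gas phase.

What do the same four bonds look like at that saddle point? Once 16% of the stretch of the path in which the bonds change lies behind, the electronic energy at B3LYP-D3(BJ)/def2-SVP in the gas phase has come to 31.0 kcal/mol above the complex of the two partners; C4-C5 measures 2.11 Å (bond order 0.36), C7-C3 measures 2.13 Å (0.36), C4-N6 measures 1.40 Å (1.15), N8-C7 measures 1.39 Å (1.23). How far have they come as a group? The four forming and breaking bonds have made 21% of their change in bond order at the transition state, on average: by that measure (under 40% early, over 60% late) it is early; where it lies on the way, in per cent of the stretch, is another measure.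

Do the two new bonds grow in step, or does one run ahead? Along the path C4-C5 and C7-C3 change together, and C4-C5 and C7-C3 are about equally far along at the transition state. And the two bonds that break? Along the path N8-C7 and C4-N6 change together, and at the transition state, N8-C7 and C4-N6 are about equally far along. Do the making and the breaking run side by side, or one after the other? Along the path C4-C5 changes before C4-N6, and along the path C7-C3 changes before N8-C7. At what point of the stretch do C4-C5 and C4-N6 reach the midpoint of their change? C4-C5 has made half of its change by 27% of the stretch of the path in which the bonds change, and C4-N6 has made half of its change by 71% of that stretch. The path runs in two stages through a single transition state, with no minimum between them.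

We turn to C4-C5, C7-C3, C4-N6 and N8-C7 once more: once 99% of the stretch of the path in which the bonds change lies behind, the electronic energy at B3LYP-D3(BJ)/def2-SVP in the gas phase has come to 47.7 kcal/mol below the complex of the two partners; C4-C5 measures 1.42 Å (bond order 1.26), C7-C3 measures 1.42 Å (1.30), C4-N6 measures 2.22 Å (0.11), N8-C7 measures 2.27 Å (0.11). From the point at 99% of that stretch the energy has 44.0 kcal/mol yet to fall to the minimum at the product end of the path. The calculation gives a -91.7 kcal/mol reaction energy in electronic energy between the minima at the two ends of the path at B3LYP-D3(BJ)/def2-SVP in the gas phase.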